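What can be trusted before any number? The drawing: `CCO/[CH:2]=[CH:8]/[CH:4]=[CH:5]/COC[CH:7]=[CH2:9]>>CCO[C@H:2]1[CH2:9][C@H:7]2COC[C@H:5]2[CH:4]=[CH:8]1`. C2 carries an ethoxy group. C5 carries a methylene group, which leads through an oxygen and a second methylene group to C7. C9 is a bare methylene end. The chain from C2 through C8 and C4 to C5 holds the double bonds C2-C8 and C4-C5, and C7-C9 is the remaining double bond.

Which bonds have to change? C5-C7 and C2-C9 form. C4-C8 rises to a double bond. C5-C4 drops to a single bond, C8-C2 drops to a single bond, and C7-C9 drops to a single bond. The product has a six-membered carbon ring fused to a five-membered ring that holds the oxygen.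

The step drawn here, read from left to right, is an intramolecular Diels-Alder reaction.

What would the structures alone lead one to forecast? The forecaster reasoned that the ethoxy group would make the diene electron-rich. It reasoned that the plain dienophile would narrow the orbital gap only modestly. It thought that the tether would lower the entropic cost but not the electronic barrier much. It also expected some twist from the short tether and a small cost for the s-cis diene. The forecaster expected a barrier somewhat below that of an unactivated intermolecular case. The forecaster reasoned that turning two pi bonds into two sigma bonds should be strongly exothermic. It expected the lost conjugation of the enol ether and the cis-fused bicycle to trim that somewhat.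

A number means nothing until its terms are fixed. The setting, unless another is named: electronic energy, ωB97M-V/def2-TZVP//B3LYP-D3(BJ)/def2-SVP, the gas phase, with a barrier measured from the reactant at its lowest located minimum.

So how high is the saddle point? The calculation arrives at a barrier that comes to 26.7 kcal/mol in electronic energy above the reactant at its lowest located minimum at ωB97M-V/def2-TZVP//B3LYP-D3(BJ)/def2-SVP in the gas phase. The blind forecast of 24.0 kcal/mol for the barrier in electronic energy above the reactant at its lowest located minimum at ωB97M-V/def2-TZVP//B3LYP-D3(BJ)/def2-SVP in the gas phase proved 2.7 kcal/mol too low.

Does the answer depend on where the count starts? The same saddle point also carries a barrier that comes to 22.8 kcal/mol in electronic energy above the minimum at the reactant end of the path at ωB97M-V/def2-TZVP//B3LYP-D3(BJ)/def2-SVP in the gas phase.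

And what if the geometries stay and the method changes? Here, on the geometries optimised at B3LYP-D3(BJ)/def2-SVP, the saddle point's and those of the minima on both sides, the barrier in electronic energy above the reactant at its lowest located minimum in the gas phase comes to 22.3 kcal/mol at B3LYP-D3(BJ)/def2-SVP, 28.2 kcal/mol at B3LYP/6-31G(d), 21.5 kcal/mol at PBE0-D3(BJ)/def2-TZVP, 25.5 kcal/mol at ωB97X-D/def2-SVP and 26.7 kcal/mol at ωB97M-V/def2-TZVP.

How far does each level move from the one that made the geometries? Going from B3LYP-D3(BJ)/def2-SVP to B3LYP/6-31G(d)//B3LYP-D3(BJ)/def2-SVP, in electronic energy in the gas phase, raises the barrier, counted from the reactant at its lowest located minimum, by 5.9 kcal/mol. The next comparison runs like this: going from B3LYP-D3(BJ)/def2-SVP to ωB97X-D/def2-SVP//B3LYP-D3(BJ)/def2-SVP, in electronic energy in the gas phase, raises the barrier, counted from the reactant at its lowest located minimum, by 3.2 kcal/mol. The remaining one deserves its own check: going from B3LYP-D3(BJ)/def2-SVP to PBE0-D3(BJ)/def2-TZVP//B3LYP-D3(BJ)/def2-SVP, in electronic energy in the gas phase, moves the barrier, counted from the reactant at its lowest located minimum, by 0.8 kcal/mol: the two values count as about the same.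

Where does the step lead? The path ends with a reaction energy that comes to -37.7 kcal/mol in electronic energy between the minima at the two ends of the path at ωB97M-V/def2-TZVP//B3LYP-D3(BJ)/def2-SVP in the gas phase. It also has a reaction energy that comes to -33.1 kcal/mol in electronic energy between the minima at the two ends of the path at B3LYP-D3(BJ)/def2-SVP in the gas phase. The step further shows a reaction energy that comes to -34.7 kcal/mol in electronic energy between the reactant and the product, each at its lowest located minimum at ωB97M-V/def2-TZVP//B3LYP-D3(BJ)/def2-SVP in the gas phase. The blind forecast of -37.0 kcal/mol for the reaction energy in electronic energy between the reactant and the product, each at its lowest located minimum at ωB97M-V/def2-TZVP//B3LYP-D3(BJ)/def2-SVP in the gas phase proved 2.3 kcal/mol too low.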